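`COC[C@:5]1(C)[CH2:6][C:7](=O)[O:2]1`

The bonds at stake are C6-C5, O2-C7, C6-C7 and C5-O2, and all four are bonds of one ring in the reaction as drawn: `COC[C@:5]1(C)[CH2:6][C:7](=O)[O:2]1>>COC[C:5](C)=[O:2].O=[C:7]=[CH2:6]`.

The step drawn here, read from left to right, is a [2+2] cycloreversion of a beta-lactone to a ketene and a carbonyl compound.

What is the reactant? `COC[C@:5]1(C)[CH2:6][C:7](=O)[O:2]1` is a lactone with a four-membered ring, and its ring atoms are C5, C6, C7 and O2. Going round the ring, O2 is joined to C5 and to C7, C7 is joined to C6, and C6 is joined to C5. The ring holds the whole ester group: O2 is its single-bonded oxygen, and C7 is its carbonyl carbon, with the carbonyl oxygen outside the ring.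

What sits at the reacting atoms? C5 carries no hydrogen. Beside its two ring bonds it bears a methyl group and a methoxymethyl group, and these four different neighbours make it a stereocentre. C6 is a methylene group with two hydrogens. C7 carries no hydrogen, and O2 bears nothing beyond its two ring bonds.

Which bonds are lost? C6-C5 breaks and O2-C7 breaks. These two ring bonds share no atom, and their loss divides the ring into two fragments, one holding C5 and O2, the other C6 and C7. No bond forms between atoms that were apart in the reactant.

What is new in the products? C5-O2 rises to a double bond, and `COC[C:5](C)=[O:2]` is a ketone, methoxyacetone, whose carbonyl carbon C5 keeps the methyl and methoxymethyl groups and is no longer a stereocentre. C6-C7 rises to a double bond, and `[CH2:6]=[C:7]=O` is ketene, in which C7 bears double bonds to C6 and to its oxygen.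

Both barriers are electronic energies in the gas phase, counted from the reactant at its lowest located minimum, on geometries from B3LYP-D3(BJ)/def2-SVP. This step's barrier is 52.9 kcal/mol at B3LYP-D3(BJ)/def2-SVP and 56.8 kcal/mol at ωB97M-V/def2-TZVP: it moves by +3.9 kcal/mol. In its class, 161 steps computed alike, the same change comes to +5.4 kcal/mol in the median and to between +3.5 kcal/mol and +7.9 kcal/mol in eight of ten: this step lies inside that span. What to allow for on a next step of this class computed alike: 2.5 kcal/mol around the barrier at B3LYP-D3(BJ)/def2-SVP with the class's median added, as in eight of ten or more of these steps. For this step the sum is 58.3 kcal/mol and the barrier at ωB97M-V/def2-TZVP 56.8 kcal/mol: 1.5 kcal/mol apart, within the allowance.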